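Student: In `C[N+:2](=[CH2:1])[N-:6]C(=O)C(F)(F)F.CO[C:9]#[CH:3]>>CO[C:9]1=[CH:3][CH2:1][N:2](C)[N:6]1C(=O)C(F)(F)F`, how high is the barrier, and how much does that number depend on the level of theory?

Tutor: Let us begin with the bonds. Two bonds have to be made: C1-C3, between the methylene end and the terminal alkyne carbon, and N6-C9, between the anionic nitrogen and the alkyne carbon that bears the methoxy group. Nothing is drawn as broken outright, yet C1-N2 drops to a single bond, and C3-C9 drops from a triple to a double bond. N2 keeps its methyl group and N6 its trifluoroacetyl group. The product is a five-membered ring. As drawn, from left to right, this step is a 1,3-dipolar cycloaddition of an azomethine imine to an alkyne.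

That leaves three open questions. How high is the saddle point on the way to that ring? What does another basis set make of that height? And what does another functional with its own basis set make of it?

Here the level is B3LYP-D3(BJ)/def2-SVP in the gas phase, energies are told in electronic energy and a barrier is measured from the separated molecules, save where something else is named. The saddle point and the minima on both sides were optimised at B3LYP-D3(BJ)/def2-SVP, and each further level below is a single point on those geometries.

For the saddle point, the calculation has a 0.0 kcal/mol barrier in electronic energy above the separated molecules at B3LYP-D3(BJ)/def2-SVP in the gas phase. The two molecules also form a complex on the path, and that gives a second place to count from. From there the step shows a 9.8 kcal/mol barrier in electronic energy above the complex of the two partners at B3LYP-D3(BJ)/def2-SVP in the gas phase. Counted from the complex of the two partners the barrier in electronic energy at B3LYP-D3(BJ)/def2-SVP in the gas phase is 9.8 kcal/mol higher than counted from the separated molecules. One caution: in a basis of this size each partner borrows the other's basis functions once the two are close, which lowers the complex and the transition state by a few kcal/mol against the separated molecules (basis-set superposition).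

Now the far end of the step, the product. The step comes out with a -66.2 kcal/mol reaction energy in electronic energy between the separate, relaxed molecules of the two sides at B3LYP-D3(BJ)/def2-SVP in the gas phase.

Next the structures stay as they are and the level changes. The next level differs in its basis set alone. The saddle point now carries a 4.2 kcal/mol barrier in electronic energy above the separated molecules at B3LYP-D3(BJ)/def2-TZVP//B3LYP-D3(BJ)/def2-SVP in the gas phase. Going from B3LYP-D3(BJ)/def2-SVP to B3LYP-D3(BJ)/def2-TZVP//B3LYP-D3(BJ)/def2-SVP, in electronic energy in the gas phase, raises the barrier, counted from the separated molecules, by 4.2 kcal/mol. The product side of the step comes with a -57.3 kcal/mol reaction energy in electronic energy between the separate, relaxed molecules of the two sides at B3LYP-D3(BJ)/def2-TZVP//B3LYP-D3(BJ)/def2-SVP in the gas phase.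

The last level has another functional and another basis set. The product side here comes with a -69.7 kcal/mol reaction energy in electronic energy between the separate, relaxed molecules of the two sides at M06-2X/6-31G(d)//B3LYP-D3(BJ)/def2-SVP in the gas phase. For the saddle point, the same single-point treatment yields a 2.1 kcal/mol barrier in electronic energy above the separated molecules at M06-2X/6-31G(d)//B3LYP-D3(BJ)/def2-SVP in the gas phase. Going from B3LYP-D3(BJ)/def2-SVP to M06-2X/6-31G(d)//B3LYP-D3(BJ)/def2-SVP, in electronic energy in the gas phase, raises the barrier, counted from the separated molecules, by 2.1 kcal/mol.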